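Start with the drawing: `CCc1cc[c:6]([O:1]/[CH:5]=[N:7]/C)nc1>>CCc1cc[c:6]([N:7](C)[CH:5]=[O:1])nc1`. C6 is a pyridine ring carbon, with the ring nitrogen right next to it and the ethyl group across the ring. On C6 sits O1, and O1 leads to C5, a carbon with one hydrogen that is double-bonded to N7. N7 carries a methyl group. As drawn, from left to right, this step is a Chapman rearrangement. C6-N7 forms and C6-O1 breaks, so the ring moves from oxygen to nitrogen. In the drawn product O1-C5 has risen to a double bond and C5-N7 has dropped to a single bond.

The forecaster reasoned that N7 would add to C6 while O1 leaves. It reasoned that the ring nitrogen next to C6 would take up the negative charge and ease the attack. The forecaster judged that bonding C6 to both O1 and N7 at once would be costly. It thought N7 a poor nucleophile as well. The forecaster concluded that the barrier would come from the balance of these effects. It also expected the step to release energy. The forecaster reasoned that the product would gain amide stabilisation and a strong carbon-oxygen double bond. It assumed that the reactant would have only a weaker carbon-nitrogen double bond and a weak bond from the ring to oxygen.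

Unless the sentence names something else, read every energy as electronic energy at ωB97M-V/def2-TZVP on geometries from B3LYP-D3(BJ)/def2-SVP in the gas phase and every barrier as measured from the reactant at its lowest located minimum. For the climb to the saddle point, the calculation finds a 40.6 kcal/mol barrier above the reactant at its lowest located minimum, in electronic energy at ωB97M-V/def2-TZVP//B3LYP-D3(BJ)/def2-SVP in the gas phase. The blind forecast of 36.0 kcal/mol for the barrier in electronic energy above the reactant at its lowest located minimum at ωB97M-V/def2-TZVP//B3LYP-D3(BJ)/def2-SVP in the gas phase was 4.6 kcal/mol too low.

The path has a starting point of its own. From that start the same saddle point carries a 41.5 kcal/mol barrier above the minimum at the reactant end of the path, in electronic energy at ωB97M-V/def2-TZVP//B3LYP-D3(BJ)/def2-SVP in the gas phase.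

Now change the method and keep the structures. One set of structures, the saddle point and the minima on both sides as optimised at B3LYP-D3(BJ)/def2-SVP, gives a barrier in electronic energy above the reactant at its lowest located minimum in the gas phase of 40.7 kcal/mol at B3LYP-D3(BJ)/def2-SVP, 40.8 kcal/mol at B3LYP-D3(BJ)/6-31G(d), 43.2 kcal/mol at M06-2X/6-311+G(d,p), 39.0 kcal/mol at PBE0-D3(BJ)/def2-TZVP and 40.6 kcal/mol at ωB97M-V/def2-TZVP. Each method can be held against the one that made the geometries. For the first swap, set against B3LYP-D3(BJ)/def2-SVP, B3LYP-D3(BJ)/6-31G(d)//B3LYP-D3(BJ)/def2-SVP moves the barrier, counted from the reactant at its lowest located minimum, by 0.1 kcal/mol: the two values count as about the same; both barriers are in electronic energy in the gas phase. For the next one, set against B3LYP-D3(BJ)/def2-SVP, M06-2X/6-311+G(d,p)//B3LYP-D3(BJ)/def2-SVP raises the barrier, counted from the reactant at its lowest located minimum, by 2.5 kcal/mol; both barriers are in electronic energy in the gas phase. For the remaining one, set against B3LYP-D3(BJ)/def2-SVP, PBE0-D3(BJ)/def2-TZVP//B3LYP-D3(BJ)/def2-SVP lowers the barrier, counted from the reactant at its lowest located minimum, by 1.7 kcal/mol; both barriers are in electronic energy in the gas phase.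

That leaves the product. The step has a reaction energy that comes to -20.9 kcal/mol between the minima at the two ends of the path, in electronic energy at ωB97M-V/def2-TZVP//B3LYP-D3(BJ)/def2-SVP in the gas phase. The path shows a reaction energy that comes to -24.9 kcal/mol between the minima at the two ends of the path, in electronic energy at B3LYP-D3(BJ)/def2-SVP in the gas phase. The calculation adds a reaction energy that comes to -22.1 kcal/mol between the reactant and the product, each at its lowest located minimum, in electronic energy at ωB97M-V/def2-TZVP//B3LYP-D3(BJ)/def2-SVP in the gas phase. The blind forecast of -17.0 kcal/mol for the reaction energy in electronic energy between the reactant and the product, each at its lowest located minimum at ωB97M-V/def2-TZVP//B3LYP-D3(BJ)/def2-SVP in the gas phase was 5.1 kcal/mol too high.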